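How far does the barrier of the step `C[S:8][O:1][CH2:7][C:9]#[C:4]c1ccc(Br)cc1>>C[S@@:8](=[O:1])[C:4](c1ccc(Br)cc1)=[C:9]=[CH2:7]` differ from one level of theory to another?

At the saddle point the reacting atoms form a ring of five atoms: S8, O1, C7, C9 and C4. The step drawn here, read from left to right, is a [2,3]-sigmatropic rearrangement of a propargylic sulfenate to an allenyl sulfoxide. In the reactant, S8 carries a methyl group and is bonded to O1. O1 is bonded to the methylene carbon C7, and C7 is bonded to the alkyne carbon C9. The triple bond C4-C9 ends at C4, the carbon that bears the benzene ring with its para bromine. Reading across the arrow, C4-S8 forms and C7-O1 breaks. C9-C7 rises to a double bond, O1-S8 rises to a double bond, and C4-C9 drops to a double bond. The product therefore has a sulfoxide sulfur on C4 and an allene chain running from C4 through C9 to a methylene end at C7.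

The saddle point and the minima on both sides were optimised at B3LYP-D3(BJ)/def2-SVP; B3LYP-D3(BJ)/6-31G(d) and ωB97X-D/def2-TZVP are single points on those geometries. What does going to each of these two levels do to the barrier? What barrier stands at each level? And what reaction energy?

The setting, unless another is named: electronic energy, B3LYP-D3(BJ)/def2-SVP, the gas phase, with a barrier measured from the reactant at its lowest located minimum. Taking the two levels in turn, from B3LYP-D3(BJ)/def2-SVP to B3LYP-D3(BJ)/6-31G(d)//B3LYP-D3(BJ)/def2-SVP the barrier, counted from the reactant at its lowest located minimum, falls by 1.6 kcal/mol; both barriers are in electronic energy in the gas phase. Next, from B3LYP-D3(BJ)/def2-SVP to ωB97X-D/def2-TZVP//B3LYP-D3(BJ)/def2-SVP the barrier, counted from the reactant at its lowest located minimum, moves by 0.9 kcal/mol: the two values count as about the same; both barriers are in electronic energy in the gas phase. Turning to the barriers themselves, on the geometries optimised at B3LYP-D3(BJ)/def2-SVP, the saddle point's and those of the minima on both sides, the barrier in electronic energy above the reactant at its lowest located minimum in the gas phase comes to 21.6 kcal/mol at B3LYP-D3(BJ)/def2-SVP, 20.0 kcal/mol at B3LYP-D3(BJ)/6-31G(d) and 22.5 kcal/mol at ωB97X-D/def2-TZVP.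

Now the reaction energies, for the path from `CSOCC#Cc1ccc(Br)cc1` to `C=C=C(c1ccc(Br)cc1)[S@@](C)=O`. The step carries a reaction energy of 6.3 kcal/mol at B3LYP-D3(BJ)/def2-SVP in the gas phase, in electronic energy, between the reactant and the product, each at its lowest located minimum. Next comes a reaction energy of 3.2 kcal/mol at B3LYP-D3(BJ)/6-31G(d)//B3LYP-D3(BJ)/def2-SVP in the gas phase, in electronic energy, between the reactant and the product, each at its lowest located minimum. The third value is a reaction energy of -3.6 kcal/mol at ωB97X-D/def2-TZVP//B3LYP-D3(BJ)/def2-SVP in the gas phase, in electronic energy, between the reactant and the product, each at its lowest located minimum.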